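Start with the bonds, and keep the drawing in front of you: `CC(=O)[N-:1]/[N+:9](C)=[N:3]/C.COC[C:5]#[CH:4]>>COC[C:5]1=[CH:4][N:1](C(C)=O)[N:9](C)[N:3]1C`. You see N3-C5 form and N1-C4 form, and nothing is drawn as breaking. N3-N9 drops to a single bond. C5-C4 is drawn triple on the left and double on the right. Count the ring atoms on the right-hand side and you reach five. The step drawn here, read from left to right, is a 1,3-dipolar cycloaddition of an azimine to an alkyne.

How high is the barrier of this step? And when somebody quotes you "the barrier", which number do they mean, given that one saddle point can carry several correct values? Let us take them in turn, beginning from the bare electronic energy. Fix the convention: here the level is ωB97M-V/def2-TZVP//B3LYP-D3(BJ)/def2-SVP in the gas phase, energies are told in electronic energy and a barrier is measured from the separated molecules, save where something else is named. The saddle point of this step has a barrier of 13.7 kcal/mol above the separated molecules, in electronic energy at ωB97M-V/def2-TZVP//B3LYP-D3(BJ)/def2-SVP in the gas phase.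

Now change only the kind of energy, and keep the saddle point where it is. What does the zero-point correction do? The answer is a barrier of 15.0 kcal/mol above the separated molecules, in electronic energy with zero-point energy at ωB97M-V/def2-TZVP//B3LYP-D3(BJ)/def2-SVP in the gas phase. The enthalpy of activation is the difference in enthalpy between the saddle point and the separated molecules. For this step you read a barrier of 14.4 kcal/mol above the separated molecules, in enthalpy at ωB97M-V/def2-TZVP//B3LYP-D3(BJ)/def2-SVP in the gas phase. And free energy? The calculation assigns the step a barrier of 28.5 kcal/mol above the separated molecules, in free energy (harmonic, 1 atm) at ωB97M-V/def2-TZVP//B3LYP-D3(BJ)/def2-SVP in the gas phase. Treat the low modes another way and you have a barrier of 28.7 kcal/mol above the separated molecules, in free energy (low modes after Grimme, 1 atm) at ωB97M-V/def2-TZVP//B3LYP-D3(BJ)/def2-SVP in the gas phase. What about the standard state? The harmonic treatment now gives a barrier of 26.6 kcal/mol above the separated molecules, in free energy (harmonic, 1 M) at ωB97M-V/def2-TZVP//B3LYP-D3(BJ)/def2-SVP in the gas phase. The low-mode treatment on that same standard state gives a barrier of 26.8 kcal/mol above the separated molecules, in free energy (low modes after Grimme, 1 M) at ωB97M-V/def2-TZVP//B3LYP-D3(BJ)/def2-SVP in the gas phase.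

Now keep the structures and vary the method. What do other levels make of those same geometries? Keeping the structures of the saddle point and of the minima on both sides as B3LYP-D3(BJ)/def2-SVP gave them, the barrier in electronic energy above the separated molecules in the gas phase is 6.9 kcal/mol at B3LYP-D3(BJ)/def2-SVP, 6.7 kcal/mol at B3LYP-D3(BJ)/6-31G(d), 9.9 kcal/mol at M06-2X/6-31G(d), 10.3 kcal/mol at PBE0-D3(BJ)/def2-TZVP and 13.7 kcal/mol at ωB97M-V/def2-TZVP. Set each against the level that produced the geometries, one at a time. With B3LYP-D3(BJ)/def2-SVP as the reference, B3LYP-D3(BJ)/6-31G(d)//B3LYP-D3(BJ)/def2-SVP moves the barrier, counted from the separated molecules, by no more than 0.2 kcal/mol, in electronic energy in the gas phase: the two values count as about the same. Then, with B3LYP-D3(BJ)/def2-SVP as the reference, M06-2X/6-31G(d)//B3LYP-D3(BJ)/def2-SVP gives a barrier, counted from the separated molecules, that is 3.0 kcal/mol higher, in electronic energy in the gas phase. Finally, with B3LYP-D3(BJ)/def2-SVP as the reference, PBE0-D3(BJ)/def2-TZVP//B3LYP-D3(BJ)/def2-SVP gives a barrier, counted from the separated molecules, that is 3.4 kcal/mol higher, in electronic energy in the gas phase.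

Where does the step lead? The path has a reaction energy that comes to -47.5 kcal/mol between the minima at the two ends of the path, in electronic energy at ωB97M-V/def2-TZVP//B3LYP-D3(BJ)/def2-SVP in the gas phase. The same path shows a reaction energy that comes to -48.6 kcal/mol between the minima at the two ends of the path, in electronic energy at B3LYP-D3(BJ)/def2-SVP in the gas phase. The calculation also finds a reaction energy that comes to -65.1 kcal/mol between the separate, relaxed molecules of the two sides, in electronic energy at ωB97M-V/def2-TZVP//B3LYP-D3(BJ)/def2-SVP in the gas phase.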